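`C[C:8](C)=[C:6]=O.C[C:2]#[C:1]C#N`

Which bonds must be made, and which must be broken, among C8, C6, C1 and C2 in `C[C:8](C)=[C:6]=O.C[C:2]#[C:1]C#N>>C[C:8]1(C)[C:6](=O)[C:1](C#N)=[C:2]1C`? As drawn, from left to right, this step is a [2+2] cycloaddition of a ketene with an alkyne to a cyclobutenone.

How do the bonds change? Two bonds form: C8-C2 and C6-C1. No atom leaves, and no bond breaks outright. C8-C6 drops to a single bond, from the double bond of the ketene. C1-C2 drops to a double bond, from the triple bond of the alkyne.

What does the ketene bring to these bonds? In `C[C:8](C)=[C:6]=O`, C8 bears two methyl groups and is doubly bonded to C6. C6 bears no hydrogen, and its second double bond goes to the oxygen atom. The carbon-oxygen bond is drawn double on both sides of the reaction.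

What does the alkyne bring? In `C[C:2]#[C:1]C#N`, C1 and C2 are joined by the triple bond. C2 bears a methyl group and C1 bears a cyano group, whose own triple bond is drawn unchanged in the product.

Which alkyne carbon meets which ketene carbon? As drawn, C2, with its methyl group, bonds to C8, and C1, with its cyano group, bonds to C6.

What is new in the product? The molecule `C[C:2]1=[C:1](C#N)[C:6](=O)[C:8]1(C)C` has a ring of four carbon atoms. In that ring, the carbonyl carbon C6 now has C1 as a neighbour, while C8 bears its two methyl groups and has C2 as a new neighbour.

Both barriers are electronic energies in the gas phase, counted from the separated molecules, on geometries from B3LYP-D3(BJ)/def2-SVP. At B3LYP/def2-SVP this step's barrier is 33.3 kcal/mol, at B3LYP-D3(BJ)/def2-SVP 26.4 kcal/mol: a move by -6.9 kcal/mol. Over 51 steps of the class, computed alike, that change has a median of -6.5 kcal/mol; its middle eight tenths run from -8.1 kcal/mol to -4.7 kcal/mol: this step lies inside that span. In eight of ten or more of these steps the class's median, added to the barrier at B3LYP/def2-SVP, gave the barrier at B3LYP-D3(BJ)/def2-SVP to within 1.8 kcal/mol: on a next step of the class computed alike allow for that much. This step's own sum, 26.8 kcal/mol, misses its barrier at B3LYP-D3(BJ)/def2-SVP by 0.4 kcal/mol: within the allowance; taken as it is, the barrier at B3LYP/def2-SVP misses that at B3LYP-D3(BJ)/def2-SVP by 6.9 kcal/mol; this step is one of the 51 steps counted.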